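In `C[Si](C)(C)[CH:2]=[N+:7]=[N-:1]` the carbon C2 bears a trimethylsilyl group and one hydrogen, its neighbour N7 carries the formal positive charge, and the terminal N1 carries the formal negative charge. The partner `[CH:9]#[CH:3]` bears one hydrogen on each of C9 and C3 and no other group. Drawn in full, the step is `C[Si](C)(C)[CH:2]=[N+:7]=[N-:1].[CH:9]#[CH:3]>>C[Si](C)(C)[C@@H:2]1[N:7]=[N:1][CH:3]=[CH:9]1`. As drawn, from left to right, this step is a 1,3-dipolar cycloaddition of a diazo compound to an alkyne. Two bonds form, C2-C9 and N1-C3, and the chain of C2, N7 and N1 closes with C3 and C9 into a ring of five atoms. In the drawn product C2-N7 drops to a single bond and C9-C3 drops to a double bond, while C2 keeps the trimethylsilyl group and its hydrogen.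

How high is the barrier between the two ends of this step? From which starting point is it counted, what happens to the number on the same geometries at other levels, and what does a surrounding medium do to it? The level is ωB97M-V/def2-TZVP//B3LYP-D3(BJ)/def2-SVP in the gas phase and the energies are given in electronic energy, unless something else is named; a barrier is counted from the separated molecules. On that convention, the calculation gives a barrier of 17.0 kcal/mol at ωB97M-V/def2-TZVP//B3LYP-D3(BJ)/def2-SVP in the gas phase, in electronic energy, above the separated molecules.

The minimum at the reactant end of the path is the complex of the two partners, and it offers a second starting point. The same saddle point then has a barrier of 19.7 kcal/mol at ωB97M-V/def2-TZVP//B3LYP-D3(BJ)/def2-SVP in the gas phase, in electronic energy, above the complex of the two partners. How far apart do the two starting points lie? Counted from the complex of the two partners the barrier in electronic energy at B3LYP-D3(BJ)/def2-SVP in the gas phase is 4.0 kcal/mol higher than counted from the separated molecules. One caution: in a basis of this size each partner borrows the other's basis functions once the two are close, which lowers the complex and the transition state by a few kcal/mol against the separated molecules (basis-set superposition).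

What becomes of the number when the geometries stay and the method of the energy changes? On the geometries optimised at B3LYP-D3(BJ)/def2-SVP, the saddle point's and those of the minima on both sides, the barrier in electronic energy above the separated molecules in the gas phase comes to 12.9 kcal/mol at B3LYP-D3(BJ)/def2-SVP, 11.2 kcal/mol at B3LYP-D3(BJ)/6-31G(d), 15.3 kcal/mol at B3LYP-D3(BJ)/def2-TZVP, 16.5 kcal/mol at M06-2X/6-311+G(d,p) and 17.0 kcal/mol at ωB97M-V/def2-TZVP. Each of the following shifts is taken against the level of the geometries. To begin with, in electronic energy in the gas phase, the change from B3LYP-D3(BJ)/def2-SVP to B3LYP-D3(BJ)/6-31G(d)//B3LYP-D3(BJ)/def2-SVP lowers the barrier, counted from the separated molecules, by 1.7 kcal/mol. Next, in electronic energy in the gas phase, the change from B3LYP-D3(BJ)/def2-SVP to B3LYP-D3(BJ)/def2-TZVP//B3LYP-D3(BJ)/def2-SVP raises the barrier, counted from the separated molecules, by 2.4 kcal/mol. For the remaining functional, in electronic energy in the gas phase, the change from B3LYP-D3(BJ)/def2-SVP to M06-2X/6-311+G(d,p)//B3LYP-D3(BJ)/def2-SVP raises the barrier, counted from the separated molecules, by 3.6 kcal/mol.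

The surrounding medium comes last, with two continuum models for each of two solvents. For the polar nitrile solvent, the barrier, counted from the separated molecules, rises by 1.2 kcal/mol on the way from the gas phase into a conductor-like polarizable continuum model of acetonitrile, at B3LYP-D3(BJ)/def2-SVP, in electronic energy. With the second model of that solvent, the barrier, counted from the separated molecules, moves by 0.3 kcal/mol, which counts as about the same, on the way from the gas phase into the SMD (solvation model based on density) continuum model of acetonitrile, at B3LYP-D3(BJ)/def2-SVP, in electronic energy. Turning to the aromatic solvent, the barrier, counted from the separated molecules, moves by 0.7 kcal/mol, which counts as about the same, on the way from the gas phase into a conductor-like polarizable continuum model of toluene, at B3LYP-D3(BJ)/def2-SVP, in electronic energy. Its second model completes the series: the barrier, counted from the separated molecules, moves by 0.5 kcal/mol, which counts as about the same, on the way from the gas phase into the SMD (solvation model based on density) continuum model of toluene, at B3LYP-D3(BJ)/def2-SVP, in electronic energy.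

Where does the step lead? The path ends at the ring `C[Si](C)(C)[C@H]1C=CN=N1`. The ring closure has a reaction energy of -53.0 kcal/mol at B3LYP-D3(BJ)/def2-SVP in the gas phase, in electronic energy, between the minima at the two ends of the path. The step has a reaction energy of -55.1 kcal/mol at ωB97M-V/def2-TZVP//B3LYP-D3(BJ)/def2-SVP in the gas phase, in electronic energy, between the minima at the two ends of the path.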